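Read off the drawing, `C[c:5]1[o:2][n:9][c:1](N)[c:6]1N` is a five-membered ring built from C1, N9, O2, C5 and C6. C5 carries a methyl group and is bonded to the ring oxygen O2. C6, next to it, carries an amino group. C1 carries the second amino group and is bonded to the ring nitrogen N9. The step written as `C[c:5]1[o:2][n:9][c:1](N)[c:6]1N>>[NH2+]=[C-:1][N:9]=[O:2].C[C:5]#[C:6]N` takes this ring apart into two fragments, `[NH2+]=[C-:1][N:9]=[O:2]` and `C[C:5]#[C:6]N`. For that, C1-C6 breaks and C5-O2 breaks. The methyl group and one amino group leave with the alkyne fragment, while the other amino group stays on C1 in the three-atom fragment, which is drawn with a positive charge on that amino nitrogen and a negative charge on C1. The reacting atoms are the five ring atoms themselves.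

What would one expect from these structures alone? The forecaster reasoned that the ring would give up its cyclic stabilization and trade two strong single bonds for multiple bonds in separate fragments. It reasoned that the amino group on C1 would help the three-atom fragment to spread its charge, and that the amino group on C6 would largely cancel this help. The barrier was guessed on these grounds. The forecaster thought that the carbon-oxygen bond would be the weaker and the more polar of the two, helped by the lone pairs on O2 and by the methyl group on C5. The forecaster judged that the carbon-carbon bond between the two amino-bearing carbons would be stiffer, so that it expected C5-O2 to change before C1-C6. The forecaster expected a single transition state with no intermediate. It should lie late, the forecaster argued, because the step would be strongly endothermic.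

Two conventions are needed for the walk along the path. On energies, the level is B3LYP-D3(BJ)/def2-SVP in the gas phase and the energies are given in electronic energy, unless something else is named; a barrier is counted from the minimum at the reactant end of the path. On bonding, bond orders are Wiberg bond orders in the IAO basis.

The place to look is the pair of ring bonds that must open. In the calculation, at 26% of the stretch of the path in which the bonds change the electronic energy at B3LYP-D3(BJ)/def2-SVP in the gas phase is 46.6 kcal/mol above the minimum at the reactant end of the path, with C1-C6 at 1.58 Å (bond order 0.97), C5-O2 at 1.85 Å (0.74). The next thing to look at is the same pair of bonds close to the product end, where the two fragments are to be told apart. There, at 98% of that stretch the energy is 94.1 kcal/mol, with C1-C6 at 2.54 Å (bond order 0.07), C5-O2 at 2.60 Å (0.06).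

Where on this stretch is the top? According to the calculation, the transition state lies at 83% of the stretch of the path in which the bonds change. On this point, the blind forecast that the transition state would be late holds: judged by how far the bond changes have come, the transition state is late. As to the form of the path, the forecast that the path would run in one stage holds: the path has a single stage.

How do the two breaking bonds compare at the top? In the calculation, at the transition state, C5-O2 and C1-C6 are about equally far along. On the sequence, the blind forecast that C5-O2 would change before C1-C6 along the path has the numbers leaning for it: they put C5-O2 ahead early on the path, though not by enough on every measure for a firm call.

How high is the top? The calculation gives a barrier of 96.0 kcal/mol in electronic energy above the minimum at the reactant end of the path at B3LYP-D3(BJ)/def2-SVP in the gas phase. Beside it, on the same geometries, stands a barrier of 105.4 kcal/mol in electronic energy above the minimum at the reactant end of the path at ωB97M-V/def2-TZVP//B3LYP-D3(BJ)/def2-SVP in the gas phase. On the height, the blind forecast of 62.0 kcal/mol for the barrier in electronic energy above the minimum at the reactant end of the path at B3LYP-D3(BJ)/def2-SVP in the gas phase came out 34.0 kcal/mol too low.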